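Read as drawn, `C1CC1[N+:9](=[CH2:5])[O-:7].NC(=O)[CH:6]=[CH2:3]>>NC(=O)[C@H:6]1[O:7][N:9](C2CC2)[CH2:5][CH2:3]1` places a cyclopropyl group on N9 and a carbamoyl group on C6. The step drawn here, read from left to right, is a 1,3-dipolar cycloaddition of a nitrone to an alkene. The nitrone is `[CH2:5]=[N+:9]([O-:7])C1CC1`: N9 bears a formal positive charge, is double-bonded to C5, a methylene carbon, and is singly bonded to O7, which bears a formal negative charge. The alkene is `[CH2:3]=[CH:6]C(N)=O`, the amide of acrylic acid; its double bond runs from C3, a methylene end, to C6, which holds one hydrogen beside the carbamoyl group. The product, `NC(=O)[C@@H:6]1[CH2:3][CH2:5][N:9](C2CC2)[O:7]1`, carries no formal charge and contains a saturated five-membered ring of O7, N9, C5, C3 and C6. Two bonds are new on this side: C5-C3 forms between the two methylene carbons, and O7-C6 forms between the nitrone oxygen and the carbon bearing the carbamoyl group. No bond is gone entirely. C5-N9 drops to a single bond, and C3-C6 drops to a single bond. C6 is drawn as a stereocentre in the product, its four neighbours being hydrogen, the carbamoyl carbon, O7 and C3.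

The two levels differ in how the energy is computed, not in the structures: the geometries are those of B3LYP-D3(BJ)/def2-SVP; all energies are electronic energies in the gas phase; each reaction energy is taken between the separate, relaxed molecules of the two sides. From M06-2X/def2-TZVP to ωB97M-V/def2-TZVP this step's reaction energy goes from -36.8 kcal/mol to -38.6 kcal/mol; the shift is -1.8 kcal/mol. Within the class, over 482 counted steps, the same change of level shifts the reaction energy by -1.6 kcal/mol in the median, by -2.5 kcal/mol to -0.8 kcal/mol in eight of ten; this step, one of those counted, lies inside that span. For a further step of this class, the reaction energy at ωB97M-V/def2-TZVP is estimated as the one at M06-2X/def2-TZVP less 1.6 kcal/mol; 0.9 kcal/mol is the margin, as far as that span reaches from the median; the margin is on the shift between the two levels alone, not on how accurate either level is. On this step: -36.8 kcal/mol less 1.6 kcal/mol gives -38.4 kcal/mol; the calculation at ωB97M-V/def2-TZVP has -38.6 kcal/mol, 0.2 kcal/mol away, inside the margin.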